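`CO[C:9]1=[C:6](C)[CH2:1]O[CH2:7]1`

Start with the groups you can read off the drawing: the methyl group stands on C6, next to the methylene carbon C1, and the methoxy group stands on C9, next to the methylene carbon C7. Here is the step: `CO[C:9]1=[C:6](C)[CH2:1]O[CH2:7]1>>CO[c:9]1[c:6](C)[cH:1]o[cH:7]1.[H][H]`. The step drawn here, read from left to right, is a loss of dihydrogen from a five-membered ring (a 1,4-elimination across the ring). What do you have on the left? One molecule, the dihydrofuran `CO[C:9]1=[C:6](C)[CH2:1]O[CH2:7]1`, a ring of four carbons and one oxygen with a single carbon-carbon double bond. What do you have on the right? Two molecules: the furan `CO[c:9]1[cH:7]o[cH:1][c:6]1C` and dihydrogen `[H][H]`. Which bonds are gone? C1-H1 breaks, and C7-H7 breaks, which takes one of the two hydrogens from each methylene carbon. Which bond is new? H1-H7 forms, joining those two hydrogens into the separate molecule. And the ring carbons? Drawn with its double bonds placed, the furan has a new pattern: C1-C6 rises to a double bond, C9-C7 rises to a double bond, and C6-C9 drops to a single bond. Throughout this class one molecule becomes two; the two reaction energies told here are taken between the separate, relaxed molecules of the two sides, as the product side's energy less the reactant side's; the geometries, the harmonic frequencies and the energies all come from one level, B3LYP-D3(BJ)/def2-SVP in the gas phase; 298.15 K, every species an ideal gas at 1 atm. For this step the calculation gives a reaction energy of 14.2 kcal/mol in electronic energy and of 0.2 kcal/mol in free energy: its correction is -14.0 kcal/mol. One molecule ends as two, so vibration has turned into free motion: the entropy term alone comes to -7.9 kcal/mol; the rest of the correction, -6.1 kcal/mol, is zero-point energy and thermal enthalpy. Whatever the class, over 8,144 computed steps in which one molecule becomes two, the largest with 24 non-hydrogen atoms, the correction has a median of -15.1 kcal/mol, and four in five lie between -17.1 kcal/mol and -13.3 kcal/mol; a step of an unknown class can go by this: take 15.1 kcal/mol off its electronic reaction energy, give or take 2.0 kcal/mol. The margin is too narrow for some kinds of splitting, though, which take off about 18 kcal/mol. -14.7 kcal/mol is the median correction of 210 counted steps of this one class; four in five of them lie from -15.8 kcal/mol to -14.0 kcal/mol; this step's own correction lies at the upper end of that range. The reaction energy in free energy of a further step of this class is estimated by its electronic reaction energy less 14.7 kcal/mol, the margin being 1.1 kcal/mol, as far as that range reaches from the median; it is the correction's spread that the margin measures: how accurate the reaction energy is at this level is another matter. For this step the coarser estimate is -0.9 kcal/mol, the computed value 0.2 kcal/mol: 1.1 kcal/mol away, inside the coarser rule's margin of 2.0 kcal/mol. The class's rule, worked likewise: 14.2 kcal/mol less 14.7 kcal/mol gives -0.5 kcal/mol, 0.7 kcal/mol from the computed 0.2 kcal/mol, inside the class's margin of 1.1 kcal/mol; on this step the class's rule is the closer of the two.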